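What does putting a pentafluorophenyl group in place of the 4-chlorophenyl group on the alkyne do to this cycloaddition?

Let us begin with the drawing, taking the 4-chlorophenyl member: `C[N+:3](=[CH2:2])[CH2-:4].C[C:9]#[C:8]c1ccc(Cl)cc1>>C[N:3]1[CH2:2][C:9](C)=[C:8](c2ccc(Cl)cc2)[CH2:4]1`. The other member starts from the same first partner, `[CH2:2]=[N+:3]([CH2-:4])C`, and takes `C[C:9]#[C:8]c1c(F)c(F)c(F)c(F)c1F` as its alkyne. Read the labels slowly. C2 and C4 are the two carbon ends of the partner built around N3, and C8 and C9 are the two alkyne carbons. C2-C9 forms, C4-C8 forms, and a five-membered ring closes through N3. The triple bond between C8 and C9 ends up as the ring's double bond, and the double bond between C2 and N3 drops to a single bond. C9 keeps its methyl group in both members. The aryl group sits on C8 itself, an atom that gains a bond, and C9 is its neighbour. Nothing else differs.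

That leaves plain questions. How high is the barrier in each member? Where in the transition state does anything differ? Where does each step end?

Take the barrier. Here the level is ωB97M-V/def2-TZVP//B3LYP-D3(BJ)/def2-SVP in the gas phase, energies are told in electronic energy and a barrier is measured from the complex of the two partners, save where something else is named. For the barrier, going from the pentafluorophenyl member to the 4-chlorophenyl member raises the barrier in electronic energy above the complex of the two partners at ωB97M-V/def2-TZVP//B3LYP-D3(BJ)/def2-SVP in the gas phase by 2.2 kcal/mol, from 3.8 kcal/mol to 6.0 kcal/mol.

Now look at the two transition states side by side. Charges are IAO charges and bond orders are Wiberg bond orders in the IAO basis, at B3LYP-D3(BJ)/def2-SVP. The transition state is early in both members.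

The varied group stands on C8. The next bond to ask about is C4-C8, the new bond at that carbon. How long is it in each member? C4-C8 at the transition state of the pentafluorophenyl member, 2.67 Å, is longer than that bond at the transition state of the 4-chlorophenyl member, 2.61 Å. What of C2-C9, and of the charges on the other reacting carbons? The two members are about the same in the C2-C9 distance, the charge on C2, the charge on C4 and the charge on C8, all at the transition state.

Within each member, the two distances can be set against each other. C2-C9 at the transition state of the pentafluorophenyl member, 2.43 Å, is shorter than C4-C8, 2.67 Å. Likewise, C4-C8 at the transition state of the 4-chlorophenyl member, 2.61 Å, is longer than C2-C9, 2.43 Å.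

That leaves C9, the neighbour of the carbon bearing the group. What charge sits there? The charge on C9 at the transition state of the 4-chlorophenyl member, -0.05 e, is more negative than that at the transition state of the pentafluorophenyl member, -0.02 e.

Where does the step end? Both members arrive at the five-membered ring with its double bond between C8 and C9. The reaction energy in electronic energy between the minima at the two ends of the path at ωB97M-V/def2-TZVP//B3LYP-D3(BJ)/def2-SVP in the gas phase for the 4-chlorophenyl member, -80.1 kcal/mol, is higher than that for the pentafluorophenyl member, -81.5 kcal/mol.

One look remains, at the barriers from the geometry calculation. The pentafluorophenyl member has a 2.5 kcal/mol barrier in electronic energy above the complex of the two partners at B3LYP-D3(BJ)/def2-SVP in the gas phase for the pentafluorophenyl member. The 4-chlorophenyl member has a 4.6 kcal/mol barrier in electronic energy above the complex of the two partners at B3LYP-D3(BJ)/def2-SVP in the gas phase for the 4-chlorophenyl member.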